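`CC[O:1][C@@:7]1(COC(C)(C)C)[N:4]=[N:8]1>>CC[O:1][C:7]COC(C)(C)C.[N:4]#[N:8]`

`CC[O:1][C@:7]1(COC(C)=O)[N:4]=[N:8]1>>CC[O:1][C:7]COC(C)=O.[N:4]#[N:8]`

As drawn, from left to right, either reaction is a loss of dinitrogen from a diazirine to a carbene.

What stays the same in both: a three-membered ring of C7, N4 and N8, with a double bond between the two nitrogens, and an ethoxy group bonded to C7 through O1. C7 is the ring carbon, and its two substituents are that ethoxy group and a methylene arm. The reacting atoms are also shared. C7-N4 and C7-N8 break, which opens the ring and takes both nitrogens off C7. No bond forms as drawn: N4 and N8 stay bonded to each other, and the N4-N8 double bond ends as the triple bond of dinitrogen.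

What differs is the one group at the end of the methylene arm. The tert-butoxy member has a tert-butoxy group there, and the acetoxy member has an acetoxy group. Each is attached through its oxygen to the methylene carbon. That carbon is bonded to C7, which puts the changed group on the atom next to a reacting atom, and none of the group's own atoms reacts. Each reaction gives dinitrogen and a carbene, in which C7 bears just the ethoxy group and the methylene arm.

Each structure is the one optimised at B3LYP-D3(BJ)/def2-SVP, whatever the level of its energy; the numbers compared are electronic energies in the gas phase; a gap is called only where it is larger than 1.0 kcal/mol; for either member a barrier is the height above the reactant at its lowest located minimum.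

At B3LYP/def2-SVP, the tert-butoxy member has a barrier of 25.0 kcal/mol and the acetoxy member one of 27.3 kcal/mol: the tert-butoxy member has the lower barrier, by 2.3 kcal/mol.

The tert-butoxy member comes to a barrier of 25.6 kcal/mol at B3LYP-D3(BJ)/def2-SVP, the acetoxy member to one of 25.9 kcal/mol: the two lie 0.3 kcal/mol apart, too close to call.

With the change of level the tert-butoxy member's barrier moves by +0.6 kcal/mol and the acetoxy member's by -1.4 kcal/mol; taken as the acetoxy member's barrier less the tert-butoxy member's, the gap is +2.3 kcal/mol at B3LYP/def2-SVP and +0.3 kcal/mol at B3LYP-D3(BJ)/def2-SVP, a move of 2.0 kcal/mol.

With 102 pairs of 78 reactions of this class counted, 0.5 kcal/mol is the median size of a barrier's move and 0.4 kcal/mol that of a gap's; eight of ten gaps move by 0.7 kcal/mol or less; the order that is called at B3LYP/def2-SVP, in 61 pairs, stands at B3LYP-D3(BJ)/def2-SVP in 55, is turned round in none and is too close to call in 6; this pair is among those counted.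

Where a further pair of the class comes in, the gap at B3LYP-D3(BJ)/def2-SVP is usually found within 0.7 kcal/mol of the gap at B3LYP/def2-SVP; a single barrier moves further, though by less than twice as much: 0.5 kcal/mol in the median against 0.4 kcal/mol; these numbers are on the change of level alone, not on how true either level is.

Worked on this pair: a move of 2.0 kcal/mol, beyond the allowance of 0.7 kcal/mol; and the order that is called at B3LYP/def2-SVP cannot be called at B3LYP-D3(BJ)/def2-SVP.

How often such an estimate holds was counted on some computed cases of the class; for further cases it may hold less often.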